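The question: for `C[C@@H]1CC[C@H]([C@@H](C(F)(F)F)[OH:6])N1c1ccc2[nH]c(=O)cc(C(F)(F)F)c2c1.Cn1cc[n+:9]([C:5](C)=O)c1.CC(=O)[O-:8]>>C[C@@H]1CC[C@H]([C@@H](C(F)(F)F)[O:6][C:5](C)=O)N1c1ccc2[nH]c(=O)cc(C(F)(F)F)c2c1.CC(=O)[OH:8].Cn1cc[n:9]c1`, what does the transition state look like and how much energy does it cost?

On seeing the structures the forecaster judged the acetyl methylimidazolium to be a very strong acylating agent. It reasoned that the leaving group would be a neutral ring and that the carbonyl carbon would be strongly electrophilic, which should favour a low barrier. The forecaster argued that three features would push the other way. It reasoned that the trifluoromethyl group next to the carbinol carbon would drain electron density from O6 and make it a weak nucleophile. The forecaster also thought that this group would make H6 more acidic and easier for acetate to remove. The neighbouring substituted pyrrolidine ring was expected to shield O6. In the gas phase the reactants were expected to form a tightly bound ion pair, and the forecaster assumed that this stabilisation would be partly given up. It thought the transition state would keep the charges close together and that the ion pair would collapse towards neutral products. The forecaster reasoned that this would keep the barrier in check.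

For the geometry, the forecaster reasoned that a weak nucleophile and a very reactive electrophile would mean an early to intermediate formation of the carbon-oxygen bond. It expected O6 to become much more acidic as it bound C5, and it judged acetate a powerful base in the gas phase. The forecaster concluded that the proton should be well along its transfer, near the middle and closer to O6.

The change drawn is an acyl transfer from an acyl imidazolium ion to an alcohol, with a carboxylate taking the proton.

Behind coordinates and energies stands a neural network potential named OrbMol v2. The potential imitates ωB97M-V with def2-TZVPD. A small network taught on like steps at the potential's target DFT level adjusted the electronic energies and left the geometries unchanged.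

Values are gas-phase electronic energy, measured from the starting minimum; in that minimum the molecules lie together as a single complex.

The climb comes out as a barrier of 14.2 kcal/mol. The blind forecast of 13.0 kcal/mol for the barrier lies 1.2 kcal/mol under the calculated value. The step as a whole comes to a reaction energy of -8.3 kcal/mol, between the minima at either end, where the products lie together as one complex. The barrier counts from one conformer and arrangement of the partners, and a lower one may exist.

Now the bonds. Bond orders are Wiberg values, by GFN2-xTB. C5-N9 breaks in this step. It stands at C5-N9 at 1.46 Å at the path's reactant end and C5-N9 at 1.54 Å at the saddle point. Beside these stands a bond order of 0.78 for C5-N9.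

O6-C5 forms in this step. For this bond the computed structures show a bond order of 0.45 for O6-C5. Its lengths are O6-C5 at 1.37 Å at the product end and O6-C5 at 1.80 Å at the transition state. The forecast of 1.75 Å for O6-C5 is 0.05 Å shorter than the calculated value.

The proton remains. H6 goes from O6 to O8, so O6-H6 breaks and H6-O8 forms. On the acetate side the calculation gives a bond order of 0.70 for H6-O8 and H6-O8 at 1.04 Å in the transition state. In the acetic acid of the products there is H6-O8 at 0.98 Å at the path's end. The bond to O6 shows a bond order of 0.14 for O6-H6 in the transition state. Its lengths are O6-H6 at 1.01 Å at the start of the path and O6-H6 at 1.51 Å at the saddle point. The guess of 1.20 Å for O6-H6 is 0.31 Å shorter than the calculated value. Electronic energies hold no zero-point energy, and a hydrogen moves in this step. The path ends with the imidazole off the carbon, and a shallow adduct in between cannot be ruled out at the reference level.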